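Which bonds have to be made and which have to be broken is read from the labelled reaction, `COC(=O)[CH:8]=[N+:5]=[N-:1].COC[CH:6]=[S:4]>>COC[C@H:6]1[N:1]=[N:5][C@@H:8](C(=O)OC)[S:4]1`. As drawn, from left to right, this step is a 1,3-dipolar cycloaddition of a diazo compound to a thiocarbonyl group. Two bonds form, C8-S4 and N1-C6, and none breaks outright as drawn. C8-N5 drops to a single bond, and S4-C6 drops to a single bond. The diazo partner, `COC(=O)[CH:8]=[N+:5]=[N-:1]`, is methyl diazoacetate. Its C8 carries one hydrogen and the ester group, whose carbonyl carbon is joined directly to C8; N5 is the central nitrogen, with a formal positive charge, and N1 is the terminal nitrogen, with a formal negative charge. The thiocarbonyl partner, `COC[CH:6]=[S:4]`, is a thioaldehyde. Its C6 carries one hydrogen and a methoxymethyl group, and S4 is bonded to C6 alone. The product, `COC[C@H:6]1[N:1]=[N:5][C@@H:8](C(=O)OC)[S:4]1`, is drawn as a ring of five atoms with no formal charge, in which S4 bridges C8 and C6, while N5 and N1 link the same two carbons on the other side. C8 and C6 are both drawn there as stereocentres, each bearing its hydrogen and its substituent. Nothing was optimised in a solvent model: the gas-phase geometries are kept, and the energy in such a model is computed on them as they are; every barrier is taken from the separated molecules; the barriers told here are electronic energies, all at B3LYP-D3(BJ)/def2-SVP. This step has a barrier of 3.4 kcal/mol in the gas phase and one of 4.2 kcal/mol in a conductor-like polarizable continuum model of toluene: the change of medium shifts the barrier by +0.8 kcal/mol. Looking at all 46 counted steps of this class, this change of medium moves the barrier by +0.9 kcal/mol in the median; +0.4 kcal/mol to +1.4 kcal/mol covers eight of ten steps; this step is one of the counted; it lies within that span. When a further step of the class is taken up, its barrier in the gas phase plus 0.9 kcal/mol stands for the one in the conductor-like model of toluene, the margin being 0.5 kcal/mol (so far does the span reach from its median); the margin is on the shift alone, not on how true the continuum model is; more than half of the median shift is margin here (0.5 kcal/mol of 0.9 kcal/mol): the direction carries to a further step, the size much less so. On the present step 3.4 kcal/mol plus 0.9 kcal/mol comes out at 4.3 kcal/mol, and the calculation in the conductor-like model of toluene has 4.2 kcal/mol; the two lie 0.1 kcal/mol apart, inside the margin; had nothing been added, 0.8 kcal/mol would lie between the two.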